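Let us put the step on the board: `c1c(c(O)c([c:2]c1[C@@]1(C)CCCC1(C)C)OC[CH:1]=[CH2:5])C>>C1C(C)([C@@](CC1)(C)c1cc(C)c(O)c2[c:2]1[C@@H:1]([CH2:5])CO2)C`.

C1-C2 has to form, and that is the one new bond. No bond has to break outright, but C5-C1 falls to a single bond. The drawing shows a five-membered ring closure by an aryl radical on an allyl group.

We read the neighbours of these atoms off the drawing. C2 is the radical carbon of the benzene ring, and it bears no hydrogen. One of its ring neighbours holds the oxygen of the allyl group, and the other holds a quaternary carbon. That quaternary carbon belongs to a five-membered carbocycle with three methyl groups on it. Further round the benzene ring we find a hydroxyl group and a methyl group. On the allyl side, C1 bears one hydrogen and is joined to the methylene next to the oxygen, while C5 is the terminal methylene. In the product, C1 is a ring member and a stereocentre, and the unpaired electron is drawn on C5, outside the new ring.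

We begin with the double bond as it stands in the reactant, where the calculation finds C5-C1 at 1.32 Å in the path's first minimum. Now, how close are C1 and C2 at the transition state, and how long is C5-C1 there? We find C1-C2 measuring 2.28 Å at the saddle, alongside C5-C1 at 1.35 Å in the transition state. The optimised product has a C1-C2 separation of 1.54 Å at the product end of the path, together with a C5-C1 distance of 1.49 Å at the path's product end.

How high is the barrier, and where does the step finish? For the energies, the scale is gas-phase electronic energy, from the minimum on the reactant side. Both geometries and energies stem from OrbMol v2, a neural network potential. This step has a 5.9 kcal/mol barrier. For the whole step we have a -27.2 kcal/mol reaction energy between the two end minima. A single starting conformer stands behind the barrier. The potential approximates ωB97M-V with def2-TZVPD.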